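`C[C-:8]([CH:7]=[CH2:6])[N+:4]#[C:9]C(F)(F)F`

Student: Where does the ring in this step come from, and what does closing it cost?

Tutor: What does it take to join C6 to C9? Start with the step as drawn: `C[C-:8]([CH:7]=[CH2:6])[N+:4]#[C:9]C(F)(F)F>>C[C:8]1=[CH:7][CH2:6][C:9](C(F)(F)F)=[N:4]1`. As drawn, from left to right, this step is a 1,5-electrocyclisation of a C-vinyl nitrile ylide.

Read the left side along the chain. C8 bears the formal negative charge, a methyl group and a vinyl group made of C7 and C6, with C6 as its methylene end. C8 is also bonded to N4, which bears the formal positive charge and a triple bond to C9. C9 carries the trifluoromethyl group. The product on the right side is a five-membered ring. Its ring atoms are C8, C7, C6, C9 and N4.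

C9-C6 forms, and no bond breaks as drawn. C8-C7 rises to a double bond, and C7-C6 drops to a single bond. The drawn triple bond on the left is a double bond on the right.

A word on terms: by bond order is meant the Wiberg bond order in the IAO basis, by charge the IAO charge, at B3LYP-D3(BJ)/def2-SVP. Three questions stay open. How long is the new bond at the transition state? How far have the bonds around it moved there? What happens to the charge on the two atoms that meet?

The transition state comes with a single imaginary frequency of 362i cm-1. The optimised structure has a C9-C6 distance of 2.44 Å at the transition state, and the closed ring has a C9-C6 distance of 1.50 Å at the product end of the path. For that same bond the calculation finds a bond order of 0.30 for C9-C6 at the transition state, and C9-C6 has made 24% of its change in bond order. The neighbouring bonds show a bond order of 1.29 for C8-C7, a bond order of 1.61 for C7-C6 and a bond order of 1.41 for C8-N4. The saddle point is early, and along the path the bonds change in one stage.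

Now the two atoms that meet. The atom bearing the trifluoromethyl group shows a charge of -0.12 e on C9 at the reactant end of the path and a charge of -0.04 e on C9 at the transition state. Its partner, the methylene end, shows a charge of -0.27 e on C6 at the reactant end of the path and a charge of -0.28 e on C6 at the transition state.

Now the cost. For this part, what follows is electronic energy at ωB97M-V/def2-TZVP on geometries from B3LYP-D3(BJ)/def2-SVP in the gas phase, with each barrier counted from the minimum at the reactant end of the path, wherever nothing else is named. Closing the ring takes an 11.3 kcal/mol barrier in electronic energy above the minimum at the reactant end of the path at ωB97M-V/def2-TZVP//B3LYP-D3(BJ)/def2-SVP in the gas phase. And where does the step end? The path closes with a reaction energy of -51.7 kcal/mol in electronic energy between the minima at the two ends of the path at ωB97M-V/def2-TZVP//B3LYP-D3(BJ)/def2-SVP in the gas phase.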